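What stands on the reacting atoms of `[CH3:3][C:2]1=[C:4](/[CH:1]=[N:8]/C2CCC2)CCC1`? N8 carries a cyclobutyl group and is double-bonded to C1. C1 holds one hydrogen and is joined to C4. C4 is double-bonded to C2, and both are members of a cyclopentene ring. C2 also bears the methyl carbon C3, and H3 is one of the methyl hydrogens.

What does the step do to these atoms? It is drawn as `C1CC(/[N:8]=[CH:1]/[C:4]2=[C:2]([CH3:3])CCC2)C1>>C1CC([NH:8]/[CH:1]=[C:4]2/CCC[C:2]2=[CH2:3])C1`. The bond H3-N8 forms and H3-C3 breaks. C3-C2 rises to a double bond and C4-C1 rises to a double bond. C2-C4 drops to a single bond and C1-N8 drops to a single bond.

The step drawn here, read from left to right, is a [1,5] sigmatropic shift of hydrogen from a methyl group, cis to the imine carbon and facing the lone pair of nitrogen, to the nitrogen of a 1-azadiene, giving a dienamine.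

What should this cost, judging from the structures alone? The forecaster reasoned that the barrier should come from breaking a strong nonpolar carbon-hydrogen bond at what it mistook for an unactivated methyl, though this methyl is in fact allylic. It reasoned that the planar arrangement of the five heavy atoms with the hydrogen bridging should add to it.

And where should the product lie? The forecaster expected the product to lie above the reactant. It reasoned that trading a carbon-nitrogen double bond for a carbon-carbon double bond should be uphill, with a nitrogen-hydrogen bond in place of a carbon-hydrogen bond. It judged the exocyclic methylene to be less stable than the tetrasubstituted alkene. It expected the conjugation of the enamine with the diene to compensate in part.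

How high is the saddle point? Energies are given in electronic energy at ωB97M-V/def2-TZVP//B3LYP-D3(BJ)/def2-SVP in the gas phase and a barrier is counted from the reactant at its lowest located minimum, unless something else is named. The calculation finds a barrier that comes to 33.7 kcal/mol above the reactant at its lowest located minimum, in electronic energy at ωB97M-V/def2-TZVP//B3LYP-D3(BJ)/def2-SVP in the gas phase. The blind forecast of 31.0 kcal/mol for the barrier in electronic energy above the reactant at its lowest located minimum at ωB97M-V/def2-TZVP//B3LYP-D3(BJ)/def2-SVP in the gas phase lies 2.7 kcal/mol under the calculated value.

What becomes of that figure in other kinds of energy? Zero-point energy is the vibrational energy that a molecule keeps even at absolute zero. Its inclusion gives a barrier that comes to 30.9 kcal/mol above the reactant at its lowest located minimum, in electronic energy with zero-point energy at ωB97M-V/def2-TZVP//B3LYP-D3(BJ)/def2-SVP in the gas phase. Enthalpy brings a barrier that comes to 30.2 kcal/mol above the reactant at its lowest located minimum, in enthalpy at ωB97M-V/def2-TZVP//B3LYP-D3(BJ)/def2-SVP in the gas phase. Harmonic free energy yields a barrier that comes to 31.6 kcal/mol above the reactant at its lowest located minimum, in free energy (harmonic, 1 atm) at ωB97M-V/def2-TZVP//B3LYP-D3(BJ)/def2-SVP in the gas phase. With the low modes treated apart, the figure is a barrier that comes to 31.7 kcal/mol above the reactant at its lowest located minimum, in free energy (low modes after Grimme, 1 atm) at ωB97M-V/def2-TZVP//B3LYP-D3(BJ)/def2-SVP in the gas phase. A change of standard state then gives a barrier that comes to 31.6 kcal/mol above the reactant at its lowest located minimum, in free energy (harmonic, 1 M) at ωB97M-V/def2-TZVP//B3LYP-D3(BJ)/def2-SVP in the gas phase. The low-mode treatment at that standard state shows a barrier that comes to 31.7 kcal/mol above the reactant at its lowest located minimum, in free energy (low modes after Grimme, 1 M) at ωB97M-V/def2-TZVP//B3LYP-D3(BJ)/def2-SVP in the gas phase.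

From where else can the climb be counted? The minimum at the reactant end of the path is a starting point of its own. The same saddle point carries a barrier that comes to 30.9 kcal/mol above the minimum at the reactant end of the path, in electronic energy at ωB97M-V/def2-TZVP//B3LYP-D3(BJ)/def2-SVP in the gas phase.

Where does the step lead?

The step has a reaction energy that comes to 7.9 kcal/mol between the reactant and the product, each at its lowest located minimum, in electronic energy at ωB97M-V/def2-TZVP//B3LYP-D3(BJ)/def2-SVP in the gas phase. The blind forecast of 6.0 kcal/mol for the reaction energy in electronic energy between the reactant and the product, each at its lowest located minimum at ωB97M-V/def2-TZVP//B3LYP-D3(BJ)/def2-SVP in the gas phase lies 1.9 kcal/mol under the calculated value and counts as a hit. The path shows a reaction energy that comes to 5.2 kcal/mol between the minima at the two ends of the path, in electronic energy at ωB97M-V/def2-TZVP//B3LYP-D3(BJ)/def2-SVP in the gas phase. The same path has a reaction energy that comes to 4.7 kcal/mol between the minima at the two ends of the path, in electronic energy at B3LYP-D3(BJ)/def2-SVP in the gas phase.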